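How does the addition of the ketene `O=[C:5]=[C:2](F)F` to an alkyne change when the alkyne `[CH:7]#[C:9]COC(=O)OC` is exchanged for the alkyne `C#CCc1ccccc1OC`?

Two bonds have to form, C2-C9 and C5-C7, and none breaks outright: C2-C5 drops to a single bond and C7-C9 drops to a double bond. The whole change as drawn, for the 2-methoxyphenyl member, is `O=[C:5]=[C:2](F)F.COc1ccccc1C[C:9]#[CH:7]>>COc1ccccc1C[C:9]1=[CH:7][C:5](=O)[C:2]1(F)F`. The product `COc1ccccc1CC1=CC(=O)C1(F)F` holds a four-membered ring, and the methoxycarbonyloxy member closes the same ring in `COC(=O)OCC1=CC(=O)C1(F)F`.

The one thing changed is the group on the methylene carbon attached to C9: a 2-methoxyphenyl group in one alkyne, a methoxycarbonyloxy group in the other. The group stands on no atom that gains a bond. The methylene carbon that carries it is next to C9, and C7 is the terminal carbon, one atom beyond.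

How high is the barrier in each member? How far has each new bond come at the transition state? Which atoms carry different charge in the two members?

The setting, unless another is named: electronic energy, ωB97M-V/def2-TZVP//B3LYP-D3(BJ)/def2-SVP, the gas phase, with a barrier measured from the separated molecules. In the calculation, from the methoxycarbonyloxy member to the 2-methoxyphenyl member the barrier in electronic energy above the separated molecules at ωB97M-V/def2-TZVP//B3LYP-D3(BJ)/def2-SVP in the gas phase goes down by 5.2 kcal/mol, from 8.4 kcal/mol to 3.2 kcal/mol.

Next come the transition states. By bond order is meant the Wiberg bond order in the IAO basis, by charge the IAO charge, at B3LYP-D3(BJ)/def2-SVP. The transition state is early in both members.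

C9 is the alkyne carbon bound to the methylene carbon, and the bond to look at next is C2-C9, with C5-C7 as its partner at the terminal end. Which of the two has come further in each member? At the transition state of the methoxycarbonyloxy member, C2-C9 is less advanced than C5-C7, and C5-C7 is further along than C2-C9 at the transition state of the 2-methoxyphenyl member. The two members are about the same in the share of its change in bond order that C2-C9 has made, the share of its change in bond order that C5-C7 has made and the charge on C5, all at the transition state.

What of the charges on the other reacting atoms? C2, the partner of C9, carries 0.41 e on C2 at the transition state of the methoxycarbonyloxy member, against 0.39 e on C2 at the transition state of the 2-methoxyphenyl member. At C9 itself, the charge on C9 at the transition state of the 2-methoxyphenyl member, 0.10 e, is more positive than that at the transition state of the methoxycarbonyloxy member, 0.06 e. At the terminal carbon, the charge on C7 at the transition state of the methoxycarbonyloxy member, -0.15 e, is more positive than that at the transition state of the 2-methoxyphenyl member, -0.19 e.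

Where does the step end for each alkyne? For the finished products, the reaction energy in electronic energy between the separate, relaxed molecules of the two sides at ωB97M-V/def2-TZVP//B3LYP-D3(BJ)/def2-SVP in the gas phase for the 2-methoxyphenyl member, -76.5 kcal/mol, is lower than that for the methoxycarbonyloxy member, -74.8 kcal/mol.

The barriers can also be read at the level of the geometries: the barrier in electronic energy above the separated molecules at B3LYP-D3(BJ)/def2-SVP in the gas phase for the 2-methoxyphenyl member, -2.4 kcal/mol, is lower than that for the methoxycarbonyloxy member, 2.6 kcal/mol.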